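Question: for the step `C[CH:9](C)[C@H:3]1O[C@H:8]1[CH3:6]>>C[C:9](C)=[CH:3]O[CH:8]=[CH2:6].[H][H]`, how high is the barrier, how long are H9-H6 and C9-H9 at the transition state, and where between the two sides does that transition state lie?

On seeing the structures, the forecaster thought of a cyclic loss of dihydrogen. It pictured six atoms in a ring, with two hydrogens leaving as a pair while the epoxide's carbon-carbon bond opens. The forecaster reasoned that such a loss should be costly, since two strong bonds from carbon to hydrogen would have to be given up while the bond between the two hydrogens would be only partly made at the transition state. Against that cost the forecaster argued that opening the three-membered ring should bring the barrier down somewhat. It reasoned further that the oxygen and the two methyl groups on C9 should help the two developing double bonds. The forecaster thought that the tertiary hydrogen on C9 would be loosened with some ease. The forecaster then counted bonds given up against bonds won, and it concluded that the products should lie above the reactant. From this the forecaster inferred that the transition state would be late, with the two hydrogens expected to be close to each other and the bonds from carbon to hydrogen expected to be considerably stretched. The barrier was expected to be high.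

What the drawn structures say is this. The reactant `C[CH:9](C)[C@H:3]1O[C@H:8]1[CH3:6]` is an epoxide. Ring carbon C3 carries the isopropyl carbon C9 with H9, and ring carbon C8 carries the methyl carbon C6 with H6. On the product side stand `C[C:9](C)=[CH:3]O[CH:8]=[CH2:6]` and `[H][H]`. Three bonds break, namely C9-H9, C3-C8 and C6-H6. One bond, H9-H6, forms. C9-C3 rises to a double bond, and C8-C6 rises to a double bond. The oxygen is bonded to C3 and C8 on both sides.

The data set of Grambow, Pattanaik and Green gives the saddle point and the energies at ωB97X-D3/def2-TZVP: electronic energies in the gas phase, each side as the set optimised it, the molecules of a side together as one complex. Ours, at B3LYP-D3(BJ)/def2-SVP on the set's geometries, are the bond orders (Wiberg, IAO basis), the IAO charges and any energy named at that level. The set checked that the motion of the imaginary mode fits the bonds that change, and it reports no path followed down from the saddle point.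

The answer begins with the geometry of the six reacting atoms. The new bond between the hydrogens shows an H9-H6 distance of 0.87 Å at the transition state, beside an H9-H6 distance of 0.75 Å in the products' complex. On this length, the blind forecast of 0.98 Å for H9-H6 at the transition state is 0.11 Å longer than the calculated value and counts as a hit. The bond from the tertiary carbon to its hydrogen comes next: the optimised structures have a C9-H9 distance of 1.09 Å in the reactant and a C9-H9 distance of 1.59 Å at the transition state. The forecast of 1.48 Å for C9-H9 is 0.11 Å shorter than the calculated value and counts as a hit. Its counterpart at the methyl group has a C6-H6 distance of 1.09 Å in the reactant and a C6-H6 distance of 1.60 Å at the transition state. The ring bond has a C3-C8 distance of 1.46 Å in the reactant and a C3-C8 distance of 1.83 Å at the transition state.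

The bond orders say how much of each change is present at the saddle point. For the hydrogens, H9-H6 has made 61% of its change in bond order. For the tertiary carbon's bond, C9-H9 has made 69% of its change in bond order, and for the methyl carbon's bond, C6-H6 has made 68% of its change in bond order. C9-H9 and C6-H6 are about equally far along at the transition state. For the ring bond, C3-C8 has made 56% of its change in bond order at the transition state. The two bonds that become double stand at a bond order of 1.44 for C9-C3 and a bond order of 1.50 for C8-C6. Over the whole set, the four forming and breaking bonds have made 64% of their change in bond order on average. As to the position of the transition state, the blind forecast that the transition state would be late holds: the saddle point is late.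

The energies close the answer. The calculation finds a 35.1 kcal/mol reaction energy. For the back reaction there is a reverse barrier above the products' complex that comes to 49.1 kcal/mol. In the forward direction the saddle point stands at a barrier of 84.2 kcal/mol above the reactant. Concerning this height, the blind forecast of 60.0 kcal/mol for the barrier lies 24.2 kcal/mol under the calculated value.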